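What the forecaster could see in this case was the drawn structures, the bonds that change, the level and the medium; it could see no number of the calculation. The step is drawn as `CO[C:5](=[O:8])[C@H:9](C)[Si:6](C)(C)C>>CO/[C:5]([O:8][Si:6](C)(C)C)=[CH:9]\C`. As drawn, from left to right, this step is a 1,3-shift of a silyl group from carbon to oxygen.

Anyone can read the same drawing. C5 is the ester carbon, with a double bond to O8 and a methoxy group. C9 is joined to C5 and bears one hydrogen, a methyl group and Si6, and Si6 carries three methyl groups. In the product Si6 is bound to O8, C5 keeps its methoxy group, and C5 and C9 are joined by a double bond. Si6-O8 forms and Si6-C9 breaks. C9-C5 rises to a double bond and C5-O8 drops to a single bond.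

The forecaster pictured a cyclic arrangement at the saddle point, with silicon partly bonded to both C9 and O8. It reasoned that silicon would tolerate this pentacoordinate-like geometry because of its size and its accessible low-lying orbitals. The forecaster argued that stretching a strong silicon-carbon bond would cost energy. The forecaster reasoned that the very strong forming silicon-oxygen bond would offset that cost. The forecaster concluded that silicon should bridge the two atoms easily, and it inferred one figure for the barrier of the uncatalysed step. For the saddle point the forecaster expected Si6-C9 to be stretched well beyond its normal length, and Si6-O8 should still be clearly longer than a finished single bond. The forecaster reasoned that both bonds would be roughly half made and half broken, so the transition state should sit centrally between reactant and product.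

The calculation begins with the nature of the path. It locates a saddle point with a single imaginary frequency of 333i cm-1, and the path runs in one stage.

The bond that must give way comes next. The path starts from Si6-C9 at 1.93 Å at the reactant end of the path. The optimised structure has Si6-C9 at 2.34 Å at the transition state, and the forecast of 2.30 Å for Si6-C9 came out 0.04 Å too short, which counts as a hit. The bond to oxygen is the other partner at silicon. Its computed value is Si6-O8 at 1.95 Å, and the forecast of 2.00 Å for Si6-O8 came out 0.05 Å too long, which counts as a hit. The finished bond stands at Si6-O8 at 1.71 Å at the product end of the path.

Lengths alone leave the bonding open. By bond order is meant the Wiberg bond order in the IAO basis, by charge the IAO charge, at B3LYP-D3(BJ)/def2-SVP. The two bonds at silicon show an Si6-O8 bond order of 0.41 at the transition state and an Si6-C9 bond order of 0.34. Around C5 the structure has a C9-C5 bond order of 1.32 and a C5-O8 bond order of 1.28. Si6-O8 has covered 56% of the way to its product bond order, and Si6-C9 has covered 59% of the way to its product bond order. The two forming and breaking bonds have made 57% of their change in bond order on average, with a synchronicity of 0.97 at the transition state. At the transition state, Si6-C9 and Si6-O8 are about equally far along. The blind forecast that the transition state would be central holds: this is a central transition state.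

The mode that carries the system across the saddle point has its own division: of the stretching of the two forming and breaking bonds in the imaginary mode, Si6-O8 makes up 35%, and of the stretching of the two forming and breaking bonds in the imaginary mode, Si6-C9 makes up 65%.

The charges on the three atoms of the shift can be read in pairs. Silicon has a charge of 1.11 e on Si6 at the reactant end of the path and a charge of 1.21 e on Si6 at the transition state. The oxygen has a charge of -0.48 e on O8 at the reactant end of the path and a charge of -0.55 e on O8 at the transition state. The carbon has a charge of -0.41 e on C9 at the reactant end of the path and a charge of -0.38 e on C9 at the transition state.

The energies remain. Barriers are counted from the minimum at the reactant end of the path; unless something else is named they are given in electronic energy, in the gas phase, at ωB97M-V/def2-TZVP//B3LYP-D3(BJ)/def2-SVP. Between the two ends of the step the calculation has a reaction energy in electronic energy between the minima at the two ends of the path at ωB97M-V/def2-TZVP//B3LYP-D3(BJ)/def2-SVP in the gas phase that comes to 4.6 kcal/mol.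

The question of the medium can be taken before the height itself. Acetonitrile comes first among the continuum treatments. Going from the gas phase to a conductor-like polarizable continuum model of acetonitrile at B3LYP-D3(BJ)/def2-SVP, in electronic energy, raises the barrier, counted from the reactant at its lowest located minimum, by 1.4 kcal/mol. Going from the gas phase to the SMD (solvation model based on density) continuum model of acetonitrile at B3LYP-D3(BJ)/def2-SVP, in electronic energy, moves the barrier, counted from the reactant at its lowest located minimum, by 1.0 kcal/mol, which counts as about the same. Toluene is treated in the same two ways. Going from the gas phase to a conductor-like polarizable continuum model of toluene at B3LYP-D3(BJ)/def2-SVP, in electronic energy, moves the barrier, counted from the reactant at its lowest located minimum, by 0.7 kcal/mol, which counts as about the same. The remaining combination completes the set. Going from the gas phase to the SMD (solvation model based on density) continuum model of toluene at B3LYP-D3(BJ)/def2-SVP, in electronic energy, moves the barrier, counted from the reactant at its lowest located minimum, by 0.6 kcal/mol, which counts as about the same.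

The height of the barrier closes the account, across the five functional and basis combinations. The barrier in electronic energy above the minimum at the reactant end of the path in the gas phase, always with the saddle point and the minima on both sides as optimised at B3LYP-D3(BJ)/def2-SVP, comes to 38.0 kcal/mol at B3LYP-D3(BJ)/def2-SVP, 36.1 kcal/mol at B3LYP-D3(BJ)/def2-TZVP, 34.5 kcal/mol at PBE0-D3(BJ)/def2-TZVP, 37.3 kcal/mol at ωB97X-D/def2-TZVP and 34.6 kcal/mol at ωB97M-V/def2-TZVP. The blind forecast of 29.0 kcal/mol for the barrier in electronic energy above the minimum at the reactant end of the path at ωB97M-V/def2-TZVP//B3LYP-D3(BJ)/def2-SVP in the gas phase came out 5.6 kcal/mol too low.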